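Let us begin with what the forecaster has on the board and what it lacks. It has the drawn reaction, `CC(C)[NH:8][CH2:4][CH3:9]>>[H]/[C-:4]=[NH+:8]/C(C)C.[CH4:9]`, the list of bonds that change, and the method to be used. It has no geometry, no energy and no bond order. The reactant `[CH3:9][CH2:4][NH:8]C(C)C` is a secondary amine with an isopropyl group and an ethyl group on N8. C4 is the methylene carbon of that ethyl group, C9 is its methyl carbon, and H4 is a hydrogen on C4. As drawn, C4-C9 breaks, C4-H4 breaks and C9-H4 forms, so C9 leaves with H4 as methane, `C`. What stays is `[H]/[C-:4]=[NH+:8]/C(C)C`, in which C4 keeps only N8 and a single hydrogen as neighbours.

From these structures the forecaster reasoned as follows. It pictured H4 swinging from C4 over to C9 while the bond between the two carbons stretches. The forecaster argued that two strong bonds would have to be given up while only a single new bond to hydrogen and a partial contribution from the nitrogen would come back. The forecaster concluded that the step should cost a great deal of energy, and that the barrier should lie only somewhat above that cost. It reasoned that a transition state of such a step would look like the products, with the methyl carbon almost detached and H4 already well on its way across. For the bridging hydrogen the forecaster expected a clearly stretched C4-H4 contact, and it expected a C9-H4 contact that would still be the longer of the two. The forecaster judged that the whole arrangement should count as late.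

Now we turn to the optimised saddle point, and we take the geometry before anything else. Three of the named atoms, C4, H4 and C9, make up the ring there, and N8 stands outside it. We start with the new bond to the methyl carbon: the saddle point shows a C9-H4 distance of 1.52 Å at the transition state, against a C9-H4 distance of 1.10 Å at the product end of the path. The blind forecast of 1.45 Å for C9-H4 at the transition state came out 0.07 Å too short, which counts as a hit. The next contact on the board is the one that H4 is leaving. It starts from a C4-H4 distance of 1.11 Å at the reactant end of the path, and the saddle point has a C4-H4 distance of 1.19 Å at the transition state. On this distance, the forecast of 1.38 Å for C4-H4 came out 0.19 Å too long. The third edge of the ring is the bond between the carbons, with a C4-C9 distance of 1.54 Å at the reactant end of the path and a C4-C9 distance of 2.32 Å at the transition state.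

Lengths are one way of asking how far each bond has come; bond orders are another. A word on definitions: the bond orders are of Wiberg's kind, in the IAO basis and the charges are IAO charges, at B3LYP-D3(BJ)/def2-SVP. Around the ring we find a bond order of 0.27 for C9-H4 at the transition state, a bond order of 0.68 for C4-H4 and a bond order of 0.54 for C4-C9. Outside the ring, the link to nitrogen carries a bond order of 1.37 for C4-N8. Put as progress, C4-C9 has made 47% of its change in bond order, while C9-H4 has made 28% of its change in bond order and C4-H4 has made 29% of its change in bond order. On average the three forming and breaking bonds stand at 35% of their change in bond order. As to where on the path this saddle point stands, the blind forecast that the transition state would be late does not hold: the saddle point is early.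

What remains is the height of the climb. Our convention for that: unless something else is named, an energy here is an electronic energy at M06-2X/def2-TZVP on geometries from B3LYP-D3(BJ)/def2-SVP in the gas phase, and a barrier is counted from the minimum at the reactant end of the path. The two ends of the path are separated by a 47.0 kcal/mol reaction energy in electronic energy between the minima at the two ends of the path at M06-2X/def2-TZVP//B3LYP-D3(BJ)/def2-SVP in the gas phase. For the climb itself the computation yields a 79.5 kcal/mol barrier in electronic energy above the minimum at the reactant end of the path at M06-2X/def2-TZVP//B3LYP-D3(BJ)/def2-SVP in the gas phase. At this level, the barrier lies further above the reaction energy than the forecaster expected. The blind forecast of 90.0 kcal/mol for the barrier in electronic energy above the minimum at the reactant end of the path at M06-2X/def2-TZVP//B3LYP-D3(BJ)/def2-SVP in the gas phase came out 10.5 kcal/mol too high.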